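`FC(F)(F)[C:4]1=[C:2](C2CCC2)[C@@H:3]2CC[C@H:7]1[C:1]2=[O:9]`

C1, the carbonyl carbon of `[O:9]=[C:1]1[C@H:3]2CC[C@@H:7]1[C:4](C(F)(F)F)=[C:2]2C1CCC1`, is bonded to the two ring carbons C3 and C7. C3 stands next to C2, which bears the cyclobutyl group, and C7 stands next to C4, which bears the trifluoromethyl group. C2 and C4 share the double bond of the ring, and two methylene groups link C3 to C7.

The reaction as drawn is `FC(F)(F)[C:4]1=[C:2](C2CCC2)[C@@H:3]2CC[C@H:7]1[C:1]2=[O:9]>>[O+:9]#[C-:1].FC(F)(F)[C:4]1=[CH:7]CC[CH:3]=[C:2]1C1CCC1`. C3-C1 and C7-C1 break, C3-C2 and C4-C7 rise to double bonds, C1-O9 rises to a triple bond, and C2-C4 drops to a single bond.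

The step drawn here, read from left to right, is a cheletropic loss of carbon monoxide from a cyclic ketone to a diene.

How high is the barrier of this step, and what exactly does that number count? To fix the terms, unless something else is named, barriers are counted from the reactant at its lowest located minimum and given in electronic energy, in the gas phase, at ωB97M-V/def2-TZVP//B3LYP-D3(BJ)/def2-SVP. On that count the calculation finds a barrier that comes to 38.8 kcal/mol above the reactant at its lowest located minimum, in electronic energy at ωB97M-V/def2-TZVP//B3LYP-D3(BJ)/def2-SVP in the gas phase.

What does the same saddle point come to in other kinds of energy? Zero-point energy is the first correction, and with it the step has a barrier that comes to 36.3 kcal/mol above the reactant at its lowest located minimum, in electronic energy with zero-point energy at ωB97M-V/def2-TZVP//B3LYP-D3(BJ)/def2-SVP in the gas phase.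

Which number belongs to the enthalpy? The enthalpy of activation is the enthalpy of the saddle point minus that of the reactant, with zero-point and thermal energy included. Here the step shows a barrier that comes to 36.6 kcal/mol above the reactant at its lowest located minimum, in enthalpy at ωB97M-V/def2-TZVP//B3LYP-D3(BJ)/def2-SVP in the gas phase.

And the free energy? The harmonic treatment places the saddle point at a barrier that comes to 36.4 kcal/mol above the reactant at its lowest located minimum, in free energy (harmonic, 1 atm) at ωB97M-V/def2-TZVP//B3LYP-D3(BJ)/def2-SVP in the gas phase. With the low modes treated after Grimme, the step has a barrier that comes to 36.1 kcal/mol above the reactant at its lowest located minimum, in free energy (low modes after Grimme, 1 atm) at ωB97M-V/def2-TZVP//B3LYP-D3(BJ)/def2-SVP in the gas phase.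

Does the standard state move these numbers? For the harmonic treatment the step now shows a barrier that comes to 36.4 kcal/mol above the reactant at its lowest located minimum, in free energy (harmonic, 1 M) at ωB97M-V/def2-TZVP//B3LYP-D3(BJ)/def2-SVP in the gas phase. For the Grimme treatment the saddle point stands at a barrier that comes to 36.1 kcal/mol above the reactant at its lowest located minimum, in free energy (low modes after Grimme, 1 M) at ωB97M-V/def2-TZVP//B3LYP-D3(BJ)/def2-SVP in the gas phase. For the shift itself, the barrier, counted from the reactant at its lowest located minimum, falls by 2.7 kcal/mol when free energy (low modes after Grimme, 1 M) takes the place of electronic energy at B3LYP-D3(BJ)/def2-SVP in the gas phase.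

From where is the barrier counted? One molecule enters the step, and its lowest minimum has served as the zero up to here. The minimum at the reactant end of the path is a starting point of its own, and from it the step has a barrier that comes to 38.8 kcal/mol above the minimum at the reactant end of the path, in electronic energy at ωB97M-V/def2-TZVP//B3LYP-D3(BJ)/def2-SVP in the gas phase.

Where does the step lead? The step shows an 8.1 kcal/mol reaction energy between the minima at the two ends of the path, in electronic energy at B3LYP-D3(BJ)/def2-SVP in the gas phase. The step has a 6.5 kcal/mol reaction energy between the minima at the two ends of the path, in electronic energy at ωB97M-V/def2-TZVP//B3LYP-D3(BJ)/def2-SVP in the gas phase.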